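Notes to self, starting from the drawing: `C[N:8]=[N+:1]=[N-:7].COC(OC)[CH:3]=[C:6](C)C>>COC(OC)[C@H:3]1[N:8](C)[N:1]=[N:7][C:6]1(C)C`. The methyl group sits on N8, N7 at the other end of the azide carries no substituent, and N1 stands between them. On the alkene, C3 bears one hydrogen and the dimethoxymethyl group, a carbon with two methoxy groups on it, while C6 bears two methyl groups. N8-C3 and N7-C6 are the two new bonds. C3-C6 drops to a single bond, and N8-N1 drops to a single bond. The five-membered ring of the product runs C3, N8, N1, N7, C6.

As drawn, from left to right, this step is a 1,3-dipolar cycloaddition of an azide to an alkene.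

The saddle point and the minima on both sides were optimised at B3LYP-D3(BJ)/def2-SVP in gas phase, and every other level below is a single point on those geometries. At the saddle point the reacting atoms form a ring of five atoms. Open questions: how high is the barrier, how much energy does the step release, and how far do those two numbers differ from level to level?

What follows is electronic energy at B3LYP-D3(BJ)/def2-SVP in the gas phase, with each barrier counted from the separated molecules, wherever nothing else is named. The level of the optimisation itself yields a barrier of 12.5 kcal/mol in electronic energy above the separated molecules at B3LYP-D3(BJ)/def2-SVP in the gas phase. For the step as a whole it yields a -30.8 kcal/mol reaction energy in electronic energy between the separate, relaxed molecules of the two sides at B3LYP-D3(BJ)/def2-SVP in the gas phase.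

Now B3LYP/6-31G(d). Its single points on the same geometries come to a barrier of 20.8 kcal/mol in electronic energy above the separated molecules at B3LYP/6-31G(d)//B3LYP-D3(BJ)/def2-SVP in the gas phase. The step as a whole comes out with a -22.9 kcal/mol reaction energy in electronic energy between the separate, relaxed molecules of the two sides at B3LYP/6-31G(d)//B3LYP-D3(BJ)/def2-SVP in the gas phase. Going from B3LYP-D3(BJ)/def2-SVP to B3LYP/6-31G(d)//B3LYP-D3(BJ)/def2-SVP, in electronic energy in the gas phase, raises the barrier, counted from the separated molecules, by 8.3 kcal/mol.

Next, one method with two basis sets: M06-2X/6-311+G(d,p), then M06-2X/def2-TZVP. The first of the pair gives a barrier of 17.4 kcal/mol in electronic energy above the separated molecules at M06-2X/6-311+G(d,p)//B3LYP-D3(BJ)/def2-SVP in the gas phase, along with a -35.7 kcal/mol reaction energy in electronic energy between the separate, relaxed molecules of the two sides at M06-2X/6-311+G(d,p)//B3LYP-D3(BJ)/def2-SVP in the gas phase. Going from B3LYP-D3(BJ)/def2-SVP to M06-2X/6-311+G(d,p)//B3LYP-D3(BJ)/def2-SVP, in electronic energy in the gas phase, raises the barrier, counted from the separated molecules, by 4.9 kcal/mol. The second of the pair arrives at a barrier of 21.4 kcal/mol in electronic energy above the separated molecules at M06-2X/def2-TZVP//B3LYP-D3(BJ)/def2-SVP in the gas phase, along with a -30.9 kcal/mol reaction energy in electronic energy between the separate, relaxed molecules of the two sides at M06-2X/def2-TZVP//B3LYP-D3(BJ)/def2-SVP in the gas phase. Going from B3LYP-D3(BJ)/def2-SVP to M06-2X/def2-TZVP//B3LYP-D3(BJ)/def2-SVP, in electronic energy in the gas phase, raises the barrier, counted from the separated molecules, by 8.9 kcal/mol.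

Two levels remain, ωB97X-D/6-311+G(d,p) and ωB97M-V/def2-TZVP. Taking them in that sequence, single points on the same geometries stand at a barrier of 18.3 kcal/mol in electronic energy above the separated molecules at ωB97X-D/6-311+G(d,p)//B3LYP-D3(BJ)/def2-SVP in the gas phase, with a -34.8 kcal/mol reaction energy in electronic energy between the separate, relaxed molecules of the two sides at ωB97X-D/6-311+G(d,p)//B3LYP-D3(BJ)/def2-SVP in the gas phase. Going from B3LYP-D3(BJ)/def2-SVP to ωB97X-D/6-311+G(d,p)//B3LYP-D3(BJ)/def2-SVP, in electronic energy in the gas phase, raises the barrier, counted from the separated molecules, by 5.8 kcal/mol. The remaining single points, again on those geometries, show a barrier of 18.8 kcal/mol in electronic energy above the separated molecules at ωB97M-V/def2-TZVP//B3LYP-D3(BJ)/def2-SVP in the gas phase, with a -34.4 kcal/mol reaction energy in electronic energy between the separate, relaxed molecules of the two sides at ωB97M-V/def2-TZVP//B3LYP-D3(BJ)/def2-SVP in the gas phase. Going from B3LYP-D3(BJ)/def2-SVP to ωB97M-V/def2-TZVP//B3LYP-D3(BJ)/def2-SVP, in electronic energy in the gas phase, raises the barrier, counted from the separated molecules, by 6.3 kcal/mol.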